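Student: In `N#Cc1cccc([C:4]2=[C:8](C(F)(F)F)[CH2:3][C:7](=[O:9])[CH2:5]2)c1>>N#Cc1cccc([C:4]([C:8](C(F)(F)F)=[CH2:3])=[CH2:5])c1.[C-:7]#[O+:9]`, which bonds have to go, and what comes out on the other side?

Tutor: Two bonds have to break, C3-C7 and C5-C7, and both of them end at the carbonyl carbon C7. The step drawn here, read from left to right, is a cheletropic loss of carbon monoxide from a cyclic ketone to a diene.

Take the left side of the arrow. The reactant `N#Cc1cccc([C:4]2=[C:8](C(F)(F)F)[CH2:3][C:7](=[O:9])[CH2:5]2)c1` is one molecule, a cyclic ketone with five carbon atoms in its ring. C7 is the carbonyl carbon, double-bonded to O9, and the methylene carbons C3 and C5 stand on either side of it. C4 and C8 are joined by the ring double bond. C4 carries a phenyl ring with a cyano group meta to the point of attachment, and C8 carries a trifluoromethyl group.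

The right side holds two molecules. One is `[CH2:5]=[C:4]([C:8](=[CH2:3])C(F)(F)F)c1cccc(C#N)c1`, an open-chain diene whose four-carbon backbone runs C3, C8, C4, C5, with C3 and C5 as its methylene ends. The other is carbon monoxide, `[C-:7]#[O+:9]`, made of C7 and O9, with a formal negative charge on C7 and a formal positive charge on O9.

No bond forms between atoms that were apart in the reactant. Instead, the drawing rearranges the bonds along the backbone: C3-C8 rises to a double bond, C4-C5 rises to a double bond, and C8-C4 drops to a single bond. C7-O9, a double bond in the ketone, is drawn as a triple bond in carbon monoxide.

Geometries, harmonic frequencies and energies are all computed at B3LYP-D3(BJ)/def2-SVP in the gas phase; the class is one in which one molecule becomes two; the two reaction energies told here are taken between the separate, relaxed molecules of the two sides, as the product side's energy less the reactant side's. For this step the calculation gives a reaction energy of 31.9 kcal/mol in electronic energy and of 28.2 kcal/mol with zero-point energy: its correction is -3.7 kcal/mol. Zero-point energy is what vibrations hold even at absolute zero; two molecules made from one have fewer vibrations together than the one had. Class aside, over 8,144 computed steps in which one molecule becomes two, none larger than 24 non-hydrogen atoms, the middle one of the corrections is -3.8 kcal/mol; four in five stay between -5.0 kcal/mol and -2.4 kcal/mol; for a step whose class is not counted, that gives: electronic reaction energy less 3.8 kcal/mol, margin 1.4 kcal/mol. In this one class 454 steps are counted: median correction -4.1 kcal/mol, four fifths of them between -4.3 kcal/mol and -3.8 kcal/mol; the step told here stands over that range. To estimate the reaction energy with zero-point energy of a further step of this class, take 4.1 kcal/mol off its electronic reaction energy and allow 0.3 kcal/mol, as far as that range reaches from the median; the margins told here describe the correction's spread, not the reaction energy's accuracy. On this step the coarser rule gives 28.1 kcal/mol against 28.2 kcal/mol computed: 0.1 kcal/mol apart, inside the coarser rule's margin of 1.4 kcal/mol. The class's rule on this step: 31.9 kcal/mol less 4.1 kcal/mol gives 27.8 kcal/mol, 0.4 kcal/mol from the computed 28.2 kcal/mol, outside the class's margin of 0.3 kcal/mol; of the two the rule by the count of molecules lands nearer. This step's electronic reaction energy is better taken from ωB97M-V/def2-TZVP, which on the same geometries gives +25.4 kcal/mol.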